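Look at what sits on the reacting atoms in this step: `C=C/C=C/[c:3]1o[cH:5][cH:4][cH:7]1.c1coc([CH:1]=[O:2])n1>>C=C/C=C/[C@@:3]12O[C@@H:5]([CH:4]=[CH:7]1)[O:2][C@H:1]2c1ncco1`. Which atoms matter on the left? C3 is a furan carbon. It carries the butadienyl chain and is bonded to the ring oxygen and to C7. C5, the other carbon beside that ring oxygen, carries only a hydrogen. In the second molecule, C1 is the aldehyde carbon, double-bonded to O2. Next to C1 you find the oxazole ring, attached through the carbon that stands between the ring's oxygen and its nitrogen.

What has to change? C3-C1 forms and C5-O2 forms, so the aldehyde adds across the furan ring, from C3 to C5. C1-O2 drops to a single bond. In the furan ring, C3-C7 and C4-C5 drop to single bonds, and C7-C4 rises to a double bond. Where do the groups end up? As drawn, the butadienyl chain stays on C3 and the oxazole ring stays on C1.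

The step drawn here, read from left to right, is a hetero-Diels-Alder reaction of a diene with a heterodienophile.

At the saddle point the reacting atoms form a ring of six atoms, and the shape is endo. Where does that structure come from? The saddle point and the minima on both sides were optimised at B3LYP-D3(BJ)/def2-SVP, and every other level here is a single point on those geometries. So what is open? How high is the barrier at each level, and what does each level give for the reaction energy?

What follows is electronic energy at B3LYP-D3(BJ)/def2-SVP in the gas phase, with each barrier counted from the separated molecules, wherever nothing else is named. At the geometry's own level, the step has a barrier of 24.7 kcal/mol in electronic energy above the separated molecules at B3LYP-D3(BJ)/def2-SVP in the gas phase. The first single point brings a barrier of 23.6 kcal/mol in electronic energy above the separated molecules at M06-2X/6-311+G(d,p)//B3LYP-D3(BJ)/def2-SVP in the gas phase. The second brings a barrier of 27.9 kcal/mol in electronic energy above the separated molecules at ωB97X-D/def2-TZVP//B3LYP-D3(BJ)/def2-SVP in the gas phase.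

Now the two ends of the path. Your starting entry is a reaction energy of 12.7 kcal/mol in electronic energy between the separate, relaxed molecules of the two sides at B3LYP-D3(BJ)/def2-SVP in the gas phase. Beside it stands a reaction energy of 6.4 kcal/mol in electronic energy between the separate, relaxed molecules of the two sides at M06-2X/6-311+G(d,p)//B3LYP-D3(BJ)/def2-SVP in the gas phase. The remaining entry is a reaction energy of 10.0 kcal/mol in electronic energy between the separate, relaxed molecules of the two sides at ωB97X-D/def2-TZVP//B3LYP-D3(BJ)/def2-SVP in the gas phase.

Back to the saddle point, and to the shift against the geometry's own level. Set against B3LYP-D3(BJ)/def2-SVP, ωB97X-D/def2-TZVP//B3LYP-D3(BJ)/def2-SVP raises the barrier, counted from the separated molecules, by 3.2 kcal/mol; both barriers are in electronic energy in the gas phase.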